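`c1cc(/[N:5]=[CH:6]/[CH:9]=[N+:7]=[N-:8])co1`

What has to be made and broken at N5, C6, C9, N7 and N8 in `c1cc(/[N:5]=[CH:6]/[CH:9]=[N+:7]=[N-:8])co1>>c1cc(-[n:5]2[n:8][n:7][cH:9][cH:6]2)co1`?

The step drawn here, read from left to right, is a ring closure of an alpha-diazoimine to a 1,2,3-triazole.

Which bonds change? N5-N8 forms, joining the imine nitrogen to the end nitrogen of the diazo group. The drawing breaks no bond between the reacting atoms. N5-C6 and C9-N7 drop to single bonds, and C6-C9 rises to a double bond.

What sits at the reacting atoms in the open chain? N5 is double-bonded to C6 and carries a furan ring, attached through a carbon that has no bond to the ring oxygen. C6 bears one hydrogen and is joined to C9. C9 bears one hydrogen and the diazo group. N7 carries the formal positive charge and N8 the formal negative charge, and N8 is bonded to N7 alone.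

What is new in the product? A ring of five atoms has appeared, with N5, N8 and N7 in a row. The furan ring is the substituent on N5, N8 now links two nitrogens, and the formal charges are gone.

Barriers from the minimum at the reactant end of the path, in electronic energy, in the gas phase, on geometries optimised at B3LYP-D3(BJ)/def2-SVP.

This step's barrier is 7.9 kcal/mol at B3LYP-D3(BJ)/def2-SVP and 9.9 kcal/mol at ωB97M-V/def2-TZVP: it moves by +2.0 kcal/mol.

In its class, 35 steps computed alike, the same change comes to +2.3 kcal/mol in the median and to between +2.1 kcal/mol and +2.3 kcal/mol in eight of ten: this step lies under the lower end of that span.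

For a next step computed alike expect the barrier at ωB97M-V/def2-TZVP within 0.2 kcal/mol of its barrier at B3LYP-D3(BJ)/def2-SVP plus the class's median: in the class itself that held for eight of ten or more of the steps.

This step's own barriers, 7.9 kcal/mol at B3LYP-D3(BJ)/def2-SVP and 9.9 kcal/mol at ωB97M-V/def2-TZVP, differ by 2.0 kcal/mol; with the median added the sum reads 10.2 kcal/mol and misses by 0.3 kcal/mol: outside the allowance.

This step does not belong to the 35 steps counted.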